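`N#Cc1cc[c:5]([N+:4]#[C-:9])cc1`

Look at the bonds to be made and broken: C5-C9 forms and C5-N4 breaks in `N#Cc1cc[c:5]([N+:4]#[C-:9])cc1>>N#Cc1cc[c:5]([C:9]#[N:4])cc1`. Which atoms are those? C5 is a carbon of the six-membered ring. N4 is the nitrogen of the isocyano group on that ring, and C9 is the terminal carbon of the same group. So you are looking at a group that stays whole and changes its point of attachment.

Read the left-hand structure with me. C5 holds N4 by a single bond, N4 is joined to C9 by a triple bond, and C9 ends the chain. The formal charges stand on those two atoms: plus on N4, minus on C9. Now the right-hand structure. C5 holds C9 by a single bond, C9 is joined to N4 by a triple bond, and N4 ends the chain. Both formal charges are gone, and every atom in the product is formally neutral. What has happened to the triple bond? As drawn, it stands on both sides, between the same two atoms, and it is absent from the bonds that change. Keep the swap at the ring in your head: the atom that touches C5 is nitrogen on the left and carbon on the right.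

How many molecules take part? One goes in and one comes out, and both sides hold the same atoms, so the two structures are isomers. Nothing is added and nothing is lost. What about the rest of the molecule? Para to C5 on the ring stands a cyano group, with two ring carbons between them on either side. That group appears unchanged on both sides of the arrow. In the product the ring therefore carries two cyano groups in para positions, and the one built from N4 and C9 is drawn exactly like the one already present.

So the question for the calculation is plain: how high is the barrier between these two structures?

No structure was relaxed in a solvent: each number there rests on single points at the gas-phase geometries and is set against the gas phase; energies are electronic, at B3LYP-D3(BJ)/def2-SVP, the barrier counted from the minimum at the reactant end of the path; 0.5 kcal/mol or less counts as about the same. The calculation finds for this step a barrier of 42.4 kcal/mol in the gas phase. In the conductor-like model acetonitrile raises the barrier by 0.7 kcal/mol and toluene raises it by 0.4 kcal/mol: the second counts as about the same as in the gas phase. In SMD acetonitrile lowers the barrier by 0.1 kcal/mol and toluene lowers it by 0.1 kcal/mol: both count as about the same as in the gas phase. For acetonitrile SMD leaves the barrier 0.8 kcal/mol below the conductor-like model's, the larger of the two gaps between the models. Charges are IAO charges. The labelled atoms are C5, the ring carbon that carries the group, N4, the nitrogen of the isocyano group, and C9, its terminal carbon, and at them C5-C9 forms and C5-N4 breaks. The labelled atoms bear about as much charge, whatever its sign, at the transition state as at the reactant end of the path. In every 100 steps computed alike whose labelled atoms bear about as much charge, signs aside, at the transition state, acetonitrile in the conductor-like model lowers the barrier in 48, raises it in 17 and leaves it about the same in 35: this step belongs to the 17 with the higher barrier; in SMD acetonitrile leaves this step's barrier about the same.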